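Let us look at what we have on the board. The trifluoroacetyl member is `C[N+:6](C)([O-:9])[CH2:2][CH2:5]C(=O)C(F)(F)F` and the isobutyl member is `CC(C)C[CH2:5][CH2:2][N+:6](C)(C)[O-:9]`. In both, N6 carries a formal positive charge, two methyl groups, O9 with its formal negative charge, and the methylene carbon C2. Next to C2 stands C5, which holds H5. The one change sits on C5 itself, an atom that loses its bond to H5: one member has a trifluoroacetyl group there and the other an isobutyl group. Across the step, H5-O9 forms, H5-C5 breaks, C2-N6 breaks, and C5-C2 rises to a double bond.

From the structures one would expect partial negative charge to develop on C5 during the transfer of H5. The forecaster reasoned that anything stabilising that charge should lower the barrier. The forecaster expected the isobutyl group to give no such stabilisation. It reasoned that the carbonyl of the trifluoroacetyl group would delocalise the charge onto oxygen and that the trifluoromethyl group would draw further density by induction. It expected the forming double bond to be conjugated with the carbonyl already at the transition state. The forecaster expected the trifluoroacetyl member to have the lower barrier, and it guessed a firm figure for the gap.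

Now the energies. The level is ωB97M-V/def2-TZVP//B3LYP-D3(BJ)/def2-SVP in the gas phase and the energies are given in electronic energy, unless something else is named; a barrier is counted from the reactant at its lowest located minimum. The blind forecast that the trifluoroacetyl member would have the lower barrier holds: the barrier in electronic energy above the reactant at its lowest located minimum at ωB97M-V/def2-TZVP//B3LYP-D3(BJ)/def2-SVP in the gas phase for the isobutyl member, 28.8 kcal/mol, is higher than that for the trifluoroacetyl member, 11.8 kcal/mol. As for the size of the gap, the blind forecast of 6.0 kcal/mol for the gap by which the trifluoroacetyl member would lie below the other, both barriers taken in electronic energy above the reactant at its lowest located minimum at ωB97M-V/def2-TZVP//B3LYP-D3(BJ)/def2-SVP in the gas phase, came out 11.0 kcal/mol too small. Set member against member, the barrier in electronic energy above the reactant at its lowest located minimum at ωB97M-V/def2-TZVP//B3LYP-D3(BJ)/def2-SVP in the gas phase of the trifluoroacetyl member lies 17.0 kcal/mol below that of the isobutyl member. For the method behind the geometries, the barrier in electronic energy above the reactant at its lowest located minimum at B3LYP-D3(BJ)/def2-SVP in the gas phase for the isobutyl member, 18.9 kcal/mol, is higher than that for the trifluoroacetyl member, 9.3 kcal/mol.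

Now we stand at the two transition states and take the bonds one at a time. The bond orders are of Wiberg's kind, in the IAO basis, at B3LYP-D3(BJ)/def2-SVP. We start at C5, where the change sits, with H5-C5 and H5-O9. The two members are about the same in the H5-O9 distance, the H5-C5 distance, the share of its change in bond order that H5-O9 has made and the share of its change in bond order that H5-C5 has made, all at the transition state. The optimised structures show lengths of 1.26 Å for H5-O9 and 1.36 Å for H5-C5 and 1.62 Å for C2-N6 at the transition state of the trifluoroacetyl member, and lengths of 1.26 Å for H5-O9 and 1.36 Å for H5-C5 and 2.07 Å for C2-N6 at the transition state of the isobutyl member.

Then comes C2-N6, the bond that ties the chain to N6. C2-N6 at the transition state of the trifluoroacetyl member, 1.62 Å, is shorter than that bond at the transition state of the isobutyl member, 2.07 Å. The share of its change in bond order that C2-N6 has made at the transition state of the trifluoroacetyl member, 13%, is smaller than that at the transition state of the isobutyl member, 55%.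

How evenly do the bonds change inside each member? At the transition state of the trifluoroacetyl member, H5-O9 is further along than C2-N6, and at the transition state of the trifluoroacetyl member, C2-N6 is less advanced than H5-C5. At the transition state of the isobutyl member, C2-N6 and H5-C5 are about equally far along, and H5-C5 and H5-O9 are about equally far along at the transition state of the isobutyl member.

Where does each step end? The reaction energy in electronic energy between the separate, relaxed molecules of the two sides at ωB97M-V/def2-TZVP//B3LYP-D3(BJ)/def2-SVP in the gas phase for the isobutyl member, 6.4 kcal/mol, is lower than that for the trifluoroacetyl member, 12.1 kcal/mol.

And the C2-N6 distance at the transition state: does it go along with the barrier in this pair? In this pair the lower barrier in electronic energy above the reactant at its lowest located minimum at ωB97M-V/def2-TZVP//B3LYP-D3(BJ)/def2-SVP in the gas phase goes with the shorter C2-N6 distance at the transition state.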